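In `CC(C)([C:6](O)=[O:2])[CH:4]([NH2:5])[CH2:3]C>>[H]/[N:5]=[CH:4]/C(C)(C)[C:6](O)([OH:2])[CH2:3]C`, the bonds to be made are C3-C6 and O2-H5, and the bonds to be broken are C4-C3 and N5-H5. This step is classed by the bonds that change in it: a carbon-carbon bond forms, a hydrogen-oxygen bond forms, a carbon-carbon bond breaks, a hydrogen-nitrogen bond breaks, a carbon-nitrogen single bond becomes a double bond and a carbon-oxygen double bond becomes a single bond; the other members are steps that start from one molecule, taken from a public data set and computed anew, that share this pattern. For the class it counts which bonds change and which of them share an atom, nothing else in the molecule; no member has more than 10 non-hydrogen atoms. The reactant, `C[CH2:3][CH:4]([NH2:5])C(C)(C)[C:6](=[O:2])O`, is an open-chain carboxylic acid that carries an amino group. Its carboxyl carbon C6 holds the carbonyl oxygen O2 and a hydroxyl group, and it is bonded to a quaternary carbon bearing two methyl groups. That quaternary carbon is also bonded to C4, which holds one hydrogen, the amino nitrogen N5 and an ethyl group whose methylene end is C3. N5 bears two hydrogens, and H5 is the one transferred. Both molecules of the step are neutral, and neither contains a drawn ring. The ethyl group parts from C4 at C3 and becomes bonded to C6 through that same methylene carbon. H5 parts from N5 and becomes bonded to O2. C4-N5 rises to a double bond, and C6-O2 drops to a single bond. At the saddle point the reacting atoms C3, C4, N5, H5, O2 and C6 form a ring of six atoms. The product, `[H]/[N:5]=[CH:4]/C(C)(C)[C:6](O)([OH:2])[CH2:3]C`, is an imine joined to a geminal diol: C4 is now an imine carbon doubly bonded to N5, and C6 bears two hydroxyl groups and the ethyl group. Electronic energies in the gas phase, barriers from the minimum at the reactant end of the path; both levels on geometries from B3LYP-D3(BJ)/def2-SVP. -0.6 kcal/mol: by so much this step's barrier moves from M06-2X/def2-TZVP, 77.2 kcal/mol, to ωB97M-V/def2-TZVP, 76.6 kcal/mol. Its class, 60 steps computed alike, has a median of +0.2 kcal/mol for that change, with eight of ten from -0.9 kcal/mol to +2.9 kcal/mol: this step lies inside that span. A small median move, +0.2 kcal/mol: the allowance is what to mind; the barrier at ωB97M-V/def2-TZVP of a next step computed alike is estimated by its barrier at M06-2X/def2-TZVP with the class's median added, give or take 2.7 kcal/mol: eight of ten or more of the counted steps lay inside. Left as it stands, this step's 77.2 kcal/mol at M06-2X/def2-TZVP lies 0.6 kcal/mol from its barrier at ωB97M-V/def2-TZVP; once the median is added the distance is 0.8 kcal/mol (the sum: 77.4 kcal/mol): within the allowance; for this one step adding the median widens the miss. The 60 steps counted include this step.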